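`CC(=O)O[C@@H:9]1[CH:3]=[C:5](C(F)(F)F)[O:6]1>>CC(=O)O/[CH:9]=[CH:3]/[C:5](C(F)(F)F)=[O:6]`

`FC(F)(F)[C:5]1=[CH:3][C@@H:9](C2CC2)[O:6]1>>FC(F)(F)[C:5](/[CH:3]=[CH:9]/C1CC1)=[O:6]`

The two reactions drawn here belong to one class: read from left to right, each is a four-electron ring opening of a 2H-oxete.

What stays the same in both reactions is the ring and its trifluoromethyl group. Each reactant is a four-membered ring of one oxygen and three carbons, with one carbon-carbon double bond inside the ring. The ring atoms carry the same labels in the acetoxy member and the cyclopropyl member: O6 is bonded to C5 and C9, and C3 stands between C5 and C9, doubly bonded to C5. C5 bears the trifluoromethyl group, while C3 and C9 each bear one hydrogen. The one bond that breaks is O6-C9, and no bond forms between atoms that are unbonded in the reactant. In the same step, O6-C5 rises to a double bond, C3-C9 rises to a double bond and C5-C3 drops to a single bond. The one group that is changed stands directly on C9, an atom that loses its bond to O6. The acetoxy member has an acetoxy group there, joined through an oxygen, and the cyclopropyl member has a cyclopropyl group, joined through a ring carbon. Each product is an open-chain trifluoromethyl ketone, with C5 and O6 as its carbonyl and a trans double bond between C3 and C9, and the changed group remains on C9.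

At 1.0 kcal/mol or less a gap counts as too close to call; a barrier means, for both members, the height above the reactant at its lowest located minimum; the barriers are told in electronic energy, in the gas phase; the energies at both levels rest on the geometries optimised at B3LYP-D3(BJ)/def2-SVP.

At B3LYP-D3(BJ)/def2-SVP the calculation gives 14.4 kcal/mol for the acetoxy member and 17.5 kcal/mol for the cyclopropyl member, a gap of 3.1 kcal/mol with the acetoxy member as the lower.

The barriers at ωB97M-V/def2-TZVP are 17.4 kcal/mol for the acetoxy member and 20.4 kcal/mol for the cyclopropyl member: the acetoxy member has the lower one, by 3.0 kcal/mol.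

The barriers move by +3.0 kcal/mol for the acetoxy member and by +2.9 kcal/mol for the cyclopropyl member between B3LYP-D3(BJ)/def2-SVP and ωB97M-V/def2-TZVP; the gap between the two, counted as the cyclopropyl member's barrier less the acetoxy member's, changes from +3.1 kcal/mol to +3.0 kcal/mol, by 0.1 kcal/mol.

For the 368 pairs counted in this class, which 264 reactions make up, by size, the median move is 3.5 kcal/mol for a barrier and 0.3 kcal/mol for a gap, and eight gaps of ten move by 1.5 kcal/mol or less; the order that is called at B3LYP-D3(BJ)/def2-SVP, in 296 pairs, stands at ωB97M-V/def2-TZVP in 279, is turned round in none and is too close to call in 17; this pair is one of those counted.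

If a further pair of this class is in question, the estimate of the gap at ωB97M-V/def2-TZVP is the gap at B3LYP-D3(BJ)/def2-SVP, to within 1.5 kcal/mol in eight cases of ten; against a gap's 0.3 kcal/mol, a barrier's own median move is 3.5 kcal/mol: twice as much or more; none of these numbers says how accurate either level is.

Worked on this pair: a move of 0.1 kcal/mol, within the 1.5 kcal/mol that eight of ten keep; and the order stands: the lower barrier is the acetoxy member's at B3LYP-D3(BJ)/def2-SVP and at ωB97M-V/def2-TZVP.

How often such an estimate holds was counted on some computed cases of the class; for further cases it may hold less often.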